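Task: follow the step `c1csc([C:3]#[N+:9][O-:1])c1.C/[CH:2]=[CH:4]/Cl>>C[C@@H:2]1[C:3](c2cccs2)=[N:9][O:1][C@H:4]1Cl` along its computed path, from the reactant end to the product end.

Answer. In the left-hand molecule, C3 carries the thiophene ring and is drawn with a triple bond to N9. N9 bears a formal positive charge and holds O1, the atom with the formal negative charge. C3, N9 and O1 thus form a chain of three atoms, with C3 and O1 at its two ends. In the alkene, C2 carries a methyl group and C4 a chlorine atom, the two groups are drawn on opposite sides of the double bond, and C2 and C4 are the atoms that take part. On the right, C2, C3, N9, O1 and C4 stand in a five-membered ring. The methyl group remains on C2, the chlorine on C4 and the thiophene ring on C3, and that ring is drawn alike on both sides. The formal charges are gone from the drawing, and C2 and C4 are drawn as stereocentres. Two bonds form: C3-C2 and O1-C4. C2-C4 drops to a single bond, and C3-N9 is drawn as a double bond in the ring.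

The step drawn here, read from left to right, is a 1,3-dipolar cycloaddition of a nitrile oxide to an alkene.

Two matters stay open: the place of the transition state on the path, and the timing of the two new bonds. For the energies, the level is B3LYP-D3(BJ)/def2-SVP in the gas phase, the energies are given in electronic energy and a barrier is counted from the complex of the two partners, unless something else is named. For the bonds, bond orders are Wiberg bond orders in the IAO basis.

The bonds to look at are C3-C2 and O1-C4, and once 3% of the stretch of the path in which the bonds change lies behind, the electronic energy at B3LYP-D3(BJ)/def2-SVP in the gas phase has come to 13.4 kcal/mol above the complex of the two partners; C3-C2 measures 2.50 Å (bond order 0.07), O1-C4 measures 2.60 Å (0.05).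

Where does the transition state lie? The transition state lies at 30% of the stretch of the path in which the bonds change.

How high does that saddle point stand? The calculation gives a barrier of 19.1 kcal/mol above the complex of the two partners, in electronic energy at B3LYP-D3(BJ)/def2-SVP in the gas phase. Beside it stands a barrier of 20.9 kcal/mol above the complex of the two partners, in electronic energy at ωB97M-V/def2-TZVP//B3LYP-D3(BJ)/def2-SVP in the gas phase.

How far have the forming bonds come at that saddle point? Early or late is judged here by the bond orders: on average the two forming bonds have come 27% of their way at the transition state (early under 40%, late over 60%), which makes it early; the place on the way, in per cent of the stretch, is a second measure.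

Do C3-C2 and O1-C4 change together or one after the other? Along the path O1-C4 lags behind C3-C2. In figures, C3-C2 reaches half of its change at 40% of the stretch of the path in which the bonds change, and O1-C4 reaches half of its change at 57% of that stretch.

Turn then to C3-C2 and O1-C4 once more: once 96% of the stretch of the path in which the bonds change lies behind, the electronic energy at B3LYP-D3(BJ)/def2-SVP in the gas phase has come to 28.6 kcal/mol below the complex of the two partners; C3-C2 measures 1.55 Å (bond order 0.95), O1-C4 measures 1.58 Å (0.88).

The point at 96% of that stretch is not the path's end: its energy stands 8.8 kcal/mol above the minimum at the product end of the path. The step as a whole comes with a -37.4 kcal/mol reaction energy between the minima at the two ends of the path, in electronic energy at B3LYP-D3(BJ)/def2-SVP in the gas phase. This step's reaction energy is better taken from ωB97M-V/def2-TZVP, which on the same geometries gives -47.6 kcal/mol.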